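`c1c[c:5]([S@@+:3]([CH2-:4])[CH2:8][CH3:2])ccn1>>c1c[c:5]([S:3][CH3:4])ccn1.[CH2:8]=[CH2:2]`

`F[C:5](F)(F)[S@+:3]([CH2-:4])[CH2:8][CH3:2]>>F[C:5](F)(F)[S:3][CH3:4].[CH2:8]=[CH2:2]`

The two reactions shown share their class: either one, taken from left to right as drawn, is an alpha',beta elimination of a free sulfonium ylide over five centres, the ylide carbon taking the beta hydrogen, giving an alkene and a sulfide.

The single change between the two structures is the group on S3: the 4-pyridyl member has a 4-pyridyl group there, attached through its ring carbon C5, and the trifluoromethyl member has a trifluoromethyl group, attached through its carbon C5. On the left-hand side of each reaction stands one molecule, the ylide, with a formal positive charge on S3 and a formal negative charge on the methylene carbon C4. S3 also carries an ethyl group, bonded through C8, and H2 is one of the hydrogens on its terminal carbon C2. On the right-hand side stand two neutral molecules: the sulfide, in which C4 has become a methyl carbon, and the alkene, made up of C8 and C2. In both reactions the H2-C4 bond forms, the H2-C2 bond breaks, the C8-S3 bond breaks, and C2-C8 rises to a double bond. On the left-hand side the changed group sits on S3, an atom whose bonds change; on the right-hand side it sits on S3 of the sulfide, with C4 as the other substituent.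

Lower means further towards the negative; at 1.0 kcal/mol or less apart, two reaction energies are too close to call; either member's reaction energy is a difference between the separate, relaxed molecules of the two sides: right-hand side less left-hand side; reactants and products keep their gas-phase structures, and the solvent model is applied to these in a single-point calculation; what is compared throughout is the electronic reaction energy at B3LYP-D3(BJ)/def2-SVP.

In the gas phase the 4-pyridyl member shows a reaction energy of -31.2 kcal/mol, the trifluoromethyl member one of -29.5 kcal/mol; the 4-pyridyl member's reaction energy is the lower of the two, by 1.7 kcal/mol.

Taken in a conductor-like polarizable continuum model of toluene, the reaction energy is -31.4 kcal/mol in the 4-pyridyl member's case and -29.6 kcal/mol in the trifluoromethyl member's: a difference of 1.8 kcal/mol, and the 4-pyridyl member lies lower.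

The difference, the trifluoromethyl member's reaction energy less the 4-pyridyl member's, is itself a reaction energy: that of a formal exchange, the trifluoromethyl member's reaction run forwards and the 4-pyridyl member's run backwards.

Between the gas phase and the conductor-like model of toluene the shifts in reaction energy are -0.2 kcal/mol for the 4-pyridyl member, -0.1 kcal/mol for the trifluoromethyl member; with its sign, the difference is +1.7 kcal/mol before and +1.8 kcal/mol after the change, 0.1 kcal/mol apart.

In this class, where 45 pairs of 38 reactions are counted, signs aside, the median is 0.5 kcal/mol for a reaction energy's shift and 0.2 kcal/mol for a difference's change, and 0.5 kcal/mol bounds the change in eight pairs out of ten; ranking is possible in the gas phase for 33 pairs: in the conductor-like model of toluene the ranking comes out the same in 32, opposite in none, too close to call in 1; the pairs counted for the class include this pair.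

On a further pair from this class, the difference in the gas phase serves as the estimate in the conductor-like model of toluene, to within 0.5 kcal/mol eight times out of ten; the ranking is kept in 32 of 33 ranked pairs; one reaction energy alone shifts by 0.5 kcal/mol in the median, at least double the 0.2 kcal/mol of a difference; what is measured is the change of medium, not the error of the continuum model.

In this pair the difference changes by 0.1 kcal/mol, within the rule's 0.5 kcal/mol; and the 4-pyridyl member keeps the lower reaction energy from the gas phase to the conductor-like model of toluene.

How often such an estimate holds was counted on some computed cases of the class; for further cases it may hold less often.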